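Put `Cl[C:6]1=[CH:9][C@@H:4](c2ccccc2)[N:8]=[N:7][CH2:2]1>>Cl[C:6](/[CH:9]=[CH:4]/c1ccccc1)=[CH2:2].[N:8]#[N:7]` on the board, and the forecaster's first thought was that dinitrogen should be an exceptionally stable fragment to let go. Before we follow that thought, read the drawing with me. What do you see? The reactant is a six-membered ring. Going round it, you pass C2, N7, N8, C4, C9 and C6, and then you are back at C2. C6 carries the chlorine, C4 carries the phenyl group, C2 is a methylene end, and N7 and N8 share a double bond. Which bonds must change? C4-N8 and C2-N7 break. The two nitrogens leave as `N#N`, and the carbons remain as the open chain `[CH2:2]=[C:6](Cl)/[CH:9]=[CH:4]/c1ccccc1`. Within that chain, C4-C9 and C6-C2 rise to double bonds, and C9-C6 drops to a single bond.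

The step drawn here, read from left to right, is a retro-Diels-Alder loss of dinitrogen from a 3,6-dihydropyridazine to a diene.

Now back to the forecaster, who has only this drawing to reason from. You would expect the loss of so stable a fragment to make the step strongly downhill, and the forecaster expected the diene's conjugation with the phenyl ring to add to that. The forecaster reasoned that so downhill a step should have its transition state on the reactant side; it concluded that the position would be early.

What about the two breaking bonds? The forecaster argued that the phenyl group on C4 would spread out the character developing there as C4-N8 stretched. It expected only weak help for C2 from the chlorine on C6, so it expected C2-N7 to stretch less. Both bonds should therefore have been clearly lengthened at the transition state, with C4-N8 the longer of the two.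

And the barrier? The forecaster thought that the help from the phenyl group at C4 should ease the climb. It also reasoned that two bonds stretching at once would keep the climb from vanishing.

Now we leave the forecast and turn to the calculation. Unless something else is named, an energy here is an electronic energy at ωB97M-V/def2-TZVP on geometries from B3LYP-D3(BJ)/def2-SVP in the gas phase, and a barrier is counted from the reactant at its lowest located minimum.

Start with the two ends. For the step as a whole, the calculation finds a -40.8 kcal/mol reaction energy in electronic energy between the separate, relaxed molecules of the two sides at ωB97M-V/def2-TZVP//B3LYP-D3(BJ)/def2-SVP in the gas phase.

How high is the pass between them? The saddle point sits at a barrier of 10.2 kcal/mol in electronic energy above the reactant at its lowest located minimum at ωB97M-V/def2-TZVP//B3LYP-D3(BJ)/def2-SVP in the gas phase. The blind forecast of 27.0 kcal/mol for the barrier in electronic energy above the reactant at its lowest located minimum at ωB97M-V/def2-TZVP//B3LYP-D3(BJ)/def2-SVP in the gas phase was 16.8 kcal/mol too high.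

What does the road over that pass look like? The path has a single stage.

Now follow the two breaking bonds one at a time, and begin on the carbon that bears the phenyl group. There you find a C4-N8 distance of 1.52 Å at the reactant end of the path, then a C4-N8 distance of 1.91 Å at the transition state. The forecast of 2.18 Å for C4-N8 was 0.27 Å too long.

Cross the ring to the methylene end. The optimised structures have a C2-N7 distance of 1.50 Å at the reactant end of the path, then a C2-N7 distance of 1.69 Å at the transition state. The forecast of 1.98 Å for C2-N7 was 0.29 Å too long.

Distances are one way to follow the step, and you can also ask what the electrons are doing. The bond orders are of Wiberg's kind, in the IAO basis and the charges are IAO charges, at B3LYP-D3(BJ)/def2-SVP.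

Take the charges first, each atom's two values side by side. N7 has a charge of -0.09 e on N7 at the reactant end of the path, then a charge of -0.05 e on N7 at the transition state. N8 has a charge of -0.09 e on N8 at the reactant end of the path, then a charge of -0.07 e on N8 at the transition state. On the carbon ends, C4 has a charge of -0.05 e on C4 at the reactant end of the path, then a charge of -0.08 e on C4 at the transition state, and C2 has a charge of -0.20 e on C2 at the reactant end of the path, then a charge of -0.21 e on C2 at the transition state.

What about the bonds at the saddle point? The two that break show a bond order of 0.54 for C4-N8 and a bond order of 0.70 for C2-N7. Between the nitrogens stands a bond order of 2.31 for N7-N8. In the carbon chain you find a bond order of 1.24 for C4-C9 and a bond order of 1.18 for C6-C2. The link in the middle of that chain, drawn double in the ring, has a bond order of 1.59 for C9-C6.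

How far have the breaking bonds come? C4-N8 has made 42% of its change in bond order, and C2-N7 has made 26% of its change in bond order. On average the two breaking bonds stand at 34% of their change in bond order.

On the position of the saddle point along the path, the blind forecast that the transition state would be early holds: the transition state is early.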